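`[N-:5]=[N+:3]=[O:1].C/[CH:8]=[CH:6]\OC(F)(F)F>>C[C@@H:8]1[N:5]=[N:3][O:1][C@@H:6]1OC(F)(F)F`

`[N-:5]=[N+:3]=[O:1].C/[CH:8]=[CH:6]\CC#N>>C[C@@H:8]1[N:5]=[N:3][O:1][C@@H:6]1CC#N`

As drawn, from left to right, either reaction is a 1,3-dipolar cycloaddition of nitrous oxide to an alkene.

The trifluoromethoxy member and the cyanomethyl member differ in a single group, the one on C6. In the trifluoromethoxy member, this group is joined to C6 through its oxygen atom, and that oxygen also bears a carbon with three fluorine atoms. In the cyanomethyl member, the group is joined to C6 through a methylene carbon, which also bears a cyano group. One reactant in each reaction is nitrous oxide, an open chain of three atoms, drawn with a negative formal charge on the terminal N5, a positive formal charge on the central N3, and O1 at the other end. The other reactant is a cis alkene with the double bond C6-C8: C8 carries a methyl group and a hydrogen, and C6 carries the varied group and a hydrogen. In both members, O1-C6 and N5-C8 form as new bonds, while O1-N3 and C6-C8 each drop to a single bond. No bond is drawn as broken. The varied group therefore stands directly on a reacting atom, C6, which gains a bond to O1. Each product is a five-membered ring of O1, N3, N5, C8 and C6, with a double bond between N3 and N5, the methyl group on C8 and the varied group on C6.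

The numbers compared are electronic energies at B3LYP-D3(BJ)/def2-SVP; no structure is optimised anew in the solvent model: the geometries are the gas-phase ones; which barrier is the lower is said only for gaps over 1.0 kcal/mol; the zero of both barriers is the separated molecules.

In the gas phase one finds a barrier of 24.8 kcal/mol for the trifluoromethoxy member and of 23.3 kcal/mol for the cyanomethyl member; the gap is 1.5 kcal/mol, and the lower barrier is the cyanomethyl member's.

In a conductor-like polarizable continuum model of toluene, the trifluoromethoxy member has a barrier of 24.8 kcal/mol and the cyanomethyl member one of 23.7 kcal/mol: the cyanomethyl member has the lower barrier, by 1.1 kcal/mol.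

With the change of medium the trifluoromethoxy member's barrier moves by 0.0 kcal/mol and the cyanomethyl member's by +0.4 kcal/mol; taken as the cyanomethyl member's barrier less the trifluoromethoxy member's, the gap is -1.5 kcal/mol in the gas phase and -1.1 kcal/mol in the conductor-like model of toluene, a move of 0.4 kcal/mol.

Across 214 counted pairs of 201 reactions in this class, 0.2 kcal/mol is the median size of a barrier's move and 0.2 kcal/mol that of a gap's; eight of ten gaps move by 0.5 kcal/mol or less; 120 of the pairs have a gap that is called in the gas phase: in the conductor-like model of toluene the order is kept in 114 of these, turned round in none and too close to call in 6; this pair is one of those counted.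

As for a further pair of this class, the gap in the conductor-like model of toluene is estimated as the gap in the gas phase, plus or minus 0.5 kcal/mol in eight cases of ten; a barrier's own median move, 0.2 kcal/mol, does not exceed a gap's 0.2 kcal/mol; these numbers leave aside how near the continuum model comes to the truth.

The gap of this pair moves by 0.4 kcal/mol, which lies within the 0.5 kcal/mol that covers eight cases of ten; and the order stands: the lower barrier is the cyanomethyl member's in the gas phase and in the conductor-like model of toluene.

How often such an estimate holds was counted on some computed cases of the class; for further cases it may hold less often.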